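The groups at the reacting atoms can be read directly from the reaction as drawn, `[CH:2]#[N+:5][S-:3].C[C:1](c1cccnc1)=[CH2:8]>>C[C@:1]1(c2cccnc2)[S:3][N:5]=[CH:2][CH2:8]1`. One partner, `[CH:2]#[N+:5][S-:3]`, is a linear chain of three heavy atoms: C2, N5 and S3. C2 carries one hydrogen and is joined to N5 by a triple bond. N5 bears a positive formal charge and links C2 to S3, and S3 bears a negative formal charge and stands at the end of the chain. The other partner, `C[C:1](c1cccnc1)=[CH2:8]`, has a carbon-carbon double bond, C8-C1, with two unlike ends. C8 is a methylene end with two hydrogens. C1 carries a methyl group and a pyridine ring, and the ring is attached through a carbon separated from the ring nitrogen by one intervening ring carbon. The ring nitrogen therefore stands two bonds away from the attachment carbon and three bonds away from C1. As drawn, from left to right, this step is a 1,3-dipolar cycloaddition of a nitrile sulfide to an alkene.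

Two bonds form in this step. C2-C8 is a new bond between the carbon end of the chain and the methylene end of the alkene. S3-C1 is a new bond between the sulfur end of the chain and the alkene carbon that bears the methyl group and the pyridine ring. The carbon-carbon bond C8-C1 drops to a single bond, and C2-N5, a triple bond as drawn, appears as a double bond in the product, `C[C@:1]1(c2cccnc2)[S:3][N:5]=[CH:2][CH2:8]1`. As drawn, the step breaks no bond outright, and the formal charges on N5 and S3 are gone from the product. Its new ring is five-membered and runs from C1 through S3, N5, C2 and C8 back to C1, holding three carbons, one sulfur and one nitrogen. In that ring, C2 keeps its hydrogen and C8 keeps its two hydrogens. C1 now carries four different groups: the methyl group, the pyridine ring, S3 and C8. The product is drawn as one of its two mirror-image forms at that centre. The methyl group and the pyridine ring stay attached to C1 throughout the step.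

A bond's progress is the share made of its change in Wiberg bond order from end to end of the path; the energies, electronic, in the gas phase, at B3LYP-D3(BJ)/def2-SVP, count from the complex of the two partners. The step has a barrier of 8.9 kcal/mol and a reaction energy of -37.3 kcal/mol. The saddle point in numbers: C2-C8 2.18 Å (bond order 0.31) and S3-C1 3.08 Å (bond order 0.16). The 410 steps of its class, computed alike, have a median of 27% for how far the two forming bonds have come at the saddle point, and eight of ten lie between 22% and 32%; here it is 24% on the mean: this step lies inside that span. These steps split at their median reaction energy, -33.6 kcal/mol: the more downhill half has its saddle points at a median of 26%, the other half at 29%: in this class the bonds have come less far at the saddle points of the more downhill steps; this step is of the more downhill half. Three classes computed alike, in the order of their median reaction energies, each with that median and with the median of how far the bonds have come at its saddle points: this step's class, 410 steps: -33.6 kcal/mol, 27%; a hetero-Diels-Alder reaction of a heterodiene with an alkene, 165 steps: -29.0 kcal/mol, 35%; a loss of carbon monoxide from a furan-2,3-dione to an alpha-oxoketene, 158 steps: +18.8 kcal/mol, 69%. In this step's class the bonds have come within 5 points of the class's median in eight of ten or more of the steps: so much to allow for on a next step of the class; less far the more downhill that next step is. On the same geometries the more reliable ωB97M-V/def2-TZVP gives this step a barrier of 13.6 kcal/mol and a reaction energy of -45.6 kcal/mol. At ωB97M-V/def2-TZVP the median reaction energy for this step's class would be about -44 kcal/mol in place of -33.6 kcal/mol.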